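How high is the barrier for this step, and how much does that number depend on the level of theory?

Let us begin with the bonds, and read them off the drawing: `FC(F)(F)[C:6]#[N+:7][O-:1].FC(F)(F)Oc1ccc([C:2]#[N:3])cc1>>FC(F)(F)Oc1ccc(-[c:2]2[o:1][n:7][c:6](C(F)(F)F)[n:3]2)cc1`. Two new bonds have to be made, C6-N3 and O1-C2, and none is drawn as breaking: C6, N7 and O1 stay linked in one chain, and C2 stays linked to N3. Those five atoms end up in the five-membered ring of the product, which carries the trifluoromethyl group on C6 and the benzene ring with its trifluoromethoxy group on C2.

The step drawn here, read from left to right, is a 1,3-dipolar cycloaddition of a nitrile oxide to a nitrile. At the saddle point the reacting atoms form a ring of five atoms. That saddle point and the minima on both sides were optimised at B3LYP-D3(BJ)/def2-SVP, and each other level that we meet below is a single point on those geometries.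

Three questions are now open. How high is the saddle point at the geometry's own level? What is the reaction energy for the whole step? And what do the other levels give for the same structures?

The level is B3LYP-D3(BJ)/def2-SVP in the gas phase and the energies are given in electronic energy, unless something else is named; a barrier is counted from the separated molecules. At the geometry's own level, the calculation gives a barrier of 9.5 kcal/mol in electronic energy above the separated molecules at B3LYP-D3(BJ)/def2-SVP in the gas phase. For the whole step it has a reaction energy of -60.8 kcal/mol in electronic energy between the separate, relaxed molecules of the two sides at B3LYP-D3(BJ)/def2-SVP in the gas phase.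

Now for the levels that keep the same basis set. The one to take up next leaves out the dispersion term. Its name is B3LYP/def2-SVP. The single point there yields a barrier of 14.1 kcal/mol in electronic energy above the separated molecules at B3LYP/def2-SVP//B3LYP-D3(BJ)/def2-SVP in the gas phase. The whole step comes out with a reaction energy of -56.5 kcal/mol in electronic energy between the separate, relaxed molecules of the two sides at B3LYP/def2-SVP//B3LYP-D3(BJ)/def2-SVP in the gas phase. At B3LYP-D3(BJ)/def2-SVP, in electronic energy, the D3(BJ) dispersion term lowers the barrier, counted from the separated molecules, by 4.6 kcal/mol.

Another functional with a dispersion term comes next, on that same basis set. Its single point yields a barrier of 9.8 kcal/mol in electronic energy above the separated molecules at PBE0-D3(BJ)/def2-SVP//B3LYP-D3(BJ)/def2-SVP in the gas phase. For the whole step it has a reaction energy of -68.9 kcal/mol in electronic energy between the separate, relaxed molecules of the two sides at PBE0-D3(BJ)/def2-SVP//B3LYP-D3(BJ)/def2-SVP in the gas phase. Going from B3LYP-D3(BJ)/def2-SVP to PBE0-D3(BJ)/def2-SVP//B3LYP-D3(BJ)/def2-SVP, in electronic energy in the gas phase, moves the barrier, counted from the separated molecules, by 0.3 kcal/mol, which counts as about the same.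

Two levels remain, each with a basis set of its own. The single point with the triple-zeta set yields a barrier of 15.4 kcal/mol in electronic energy above the separated molecules at M06-2X/def2-TZVP//B3LYP-D3(BJ)/def2-SVP in the gas phase. The whole step comes out with a reaction energy of -62.5 kcal/mol in electronic energy between the separate, relaxed molecules of the two sides at M06-2X/def2-TZVP//B3LYP-D3(BJ)/def2-SVP in the gas phase. Going from B3LYP-D3(BJ)/def2-SVP to M06-2X/def2-TZVP//B3LYP-D3(BJ)/def2-SVP, in electronic energy in the gas phase, raises the barrier, counted from the separated molecules, by 5.9 kcal/mol.

The last single point gives a barrier of 14.0 kcal/mol in electronic energy above the separated molecules at ωB97X-D/6-311+G(d,p)//B3LYP-D3(BJ)/def2-SVP in the gas phase. For the whole step it has a reaction energy of -62.5 kcal/mol in electronic energy between the separate, relaxed molecules of the two sides at ωB97X-D/6-311+G(d,p)//B3LYP-D3(BJ)/def2-SVP in the gas phase. Going from B3LYP-D3(BJ)/def2-SVP to ωB97X-D/6-311+G(d,p)//B3LYP-D3(BJ)/def2-SVP, in electronic energy in the gas phase, raises the barrier, counted from the separated molecules, by 4.5 kcal/mol.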